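The forecaster could see the structures and the bonds that change, and it could see no number of the calculation. So let us stand where it stood and put the step on the board: `CNC(=O)[C@@H:9]([CH:8]=[CH2:7])[O:4][C:5](N(C)C)=[CH2:1]>>CNC(=O)/[CH:9]=[CH:8]\[CH2:7][CH2:1][C:5](N(C)C)=[O:4]`.

As drawn, from left to right, this step is a Claisen-type [3,3]-sigmatropic rearrangement of an allyl vinyl or allyl aryl ether, sulfide or amine.

We read the drawing from left to right. C1 is a methylene end, double-bonded to C5. C5 carries a dimethylamino group and O4. O4 is bonded to C9, and C9 bears a methylamide group and the vinyl unit C8 and C7. Across the arrow, C1-C7 forms and O4-C9 breaks. C5-O4 rises to a double bond, and so does C9-C8, while C1-C5 and C8-C7 each drop to a single bond. The reacting atoms C1, C5, O4, C9, C8 and C7 make a ring of six atoms, and the transition state on our board is a boat.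

Now we follow the forecaster with the marker in hand. The forecaster reasoned that the dimethylamino group on C5 would push electron density toward O4 and C1 and weaken O4-C9. That should leave the breaking bond advanced while the forming bond stays long. The forecaster concluded that the transition state would be central. The forecaster argued that the amino group would lower the barrier and that the boat arrangement would push it back up. The forecaster guessed one figure for the barrier and one distance each for C1-C7 and O4-C9.

Time to turn to the calculation, and we agree on our terms for energies.

The setting, unless another is named: electronic energy, ωB97M-V/def2-TZVP//B3LYP-D3(BJ)/def2-SVP, the gas phase, with a barrier measured from the minimum at the reactant end of the path.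

How high is the pass? We get a barrier of 27.7 kcal/mol in electronic energy above the minimum at the reactant end of the path at ωB97M-V/def2-TZVP//B3LYP-D3(BJ)/def2-SVP in the gas phase. The blind forecast of 28.0 kcal/mol for the barrier in electronic energy above the minimum at the reactant end of the path at ωB97M-V/def2-TZVP//B3LYP-D3(BJ)/def2-SVP in the gas phase proved 0.3 kcal/mol too high, which counts as a hit. For the whole step we write next to it a reaction energy of -32.7 kcal/mol in electronic energy between the minima at the two ends of the path at ωB97M-V/def2-TZVP//B3LYP-D3(BJ)/def2-SVP in the gas phase.

Now the geometry, starting with the bond that breaks. We begin with O4-C9 measuring 1.43 Å at the reactant end of the path, and the saddle point has O4-C9 measuring 1.94 Å at the transition state. The forecast of 2.05 Å for O4-C9 proved 0.11 Å too long, which counts as a hit.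

We move across the board to the new bond. The product end of the path has C1-C7 measuring 1.56 Å at the product end of the path, and the saddle point has C1-C7 measuring 2.54 Å at the transition state. The forecast of 2.45 Å for C1-C7 proved 0.09 Å too short, which counts as a hit.

How far has each bond come at the top of the pass? We need one more convention on the board.

The charges are IAO charges and the bond orders are of Wiberg's kind, in the IAO basis, at B3LYP-D3(BJ)/def2-SVP.

At the saddle point we have C1-C7 with a bond order of 0.25 at the transition state and O4-C9 with a bond order of 0.43. Going round the ring, we note C5-O4 with a bond order of 1.25 and C1-C5 with a bond order of 1.45. Beside them we write C9-C8 with a bond order of 1.31 and C8-C7 with a bond order of 1.60. For the charges we pair each atom with its starting value: we have 0.04 e on C9 at the reactant end of the path and then -0.02 e on C9 at the transition state, and we have -0.29 e on C7 at the reactant end of the path and then -0.22 e on C7 at the transition state.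

Back to the two bonds that matter most on our drawing. C1-C7 stands at 26% of its change in bond order, and O4-C9 stands at 54% of its change in bond order. On average the two forming and breaking bonds stand at 40% of their change in bond order. Along the path the bonds change in one stage. Along the path O4-C9 changes before C1-C7.

As for the look of the saddle point, the blind forecast that the transition state would be central does not hold: this is an early transition state.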